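Bonds first, straight off the step as drawn: `[CuH:3]<-1<-2(<-[P](C)(C)CC[P]1(C)C)<-[CH2:4]=[CH:1]2CN(C1=NCCN1)c1c(cccc1Cl)Cl>>[Cu:3]<-1(<-[P](C)(C)CC[P]1(C)C)[CH2:4][CH2:1]CN(C1NCCN=1)c1c(cccc1Cl)Cl`

By the drawing, C1-H3 forms, and Cu3-H3 and Cu3-C1 break. What happens here is the shift of a hydride from copper to the inner carbon of a bound alkene.

Now my notes on the metal. In the starting complex Cu3 bears bis(dimethylphosphino)ethane. Its phosphorus atoms close a chelate ring around the copper, and each of them carries a pair of methyl groups. Besides that chelate, the copper holds the hydride H3 and the alkene, side-on through C1 and C4. Reading the labels with care: C4 is the terminal methylene of the alkene, and C1 is the inner carbon, the one with the side chain. That side chain ends in a tertiary amine nitrogen, which carries a dichlorophenyl ring and an imidazoline ring. The chlorines occupy the ring positions on either side of the carbon attached to that nitrogen. Across the step, the aryl ring and the imidazoline ring stay as drawn. At the end, the copper carries an alkyl group through C4, the chelate is still in place, and C1 is a saturated carbon.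

Now for what the drawing leaves open. Could the alkene go the other way round on the metal? The direction of addition was set by the drawing and not found by the calculation, and the direction with Cu3 on C1 is not told here. Does the hydride have another site to go to in this molecule, such as the carbon-nitrogen double bond of the imidazoline ring? Whether the hydride would take another group of the molecule first was not examined. What spin state goes with this copper? All three points were computed with paired spins, as a singlet.

On to the shape at each point, and then the energies.

Both geometries and energies were computed with OrbMol v2 (a neural network potential); the potential was trained to reproduce ωB97M-V/def2-TZVPD, and a small network, taught at that level on copper hydride insertions that leave copper on the inner carbon and on like steps at other metals, but on none that leave copper on the end carbon, corrected both geometries and energies.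

I start with the bond being made. C1-H3 is 1.64 Å at the top. Then come the copper contacts. Cu3-H3 moves from 1.58 Å at the outset to 1.63 Å at the top. At the outset Cu3-C1 is 2.12 Å, at the top 2.10 Å. The alkene carbons are next on my sketch. C1-C4 is 1.36 Å at the outset and 1.42 Å at the top. Bond lengths at the end are left out, as too few were checked.

Those are the lengths to pencil in, and now the energies.

Gas-phase electronic energy is meant, counted from the first minimum.

The path from the outset crosses a saddle point 10.6 kcal/mol above the start.

The barrier comes from a single initial conformer.

The second minimum sits 14.7 kcal/mol below the first. Seen from the finish, the step faces a barrier that comes to 25.3 kcal/mol for the way back. A last note to keep beside these energies: the electronic energies include no zero-point energy, and a hydrogen moves in this step.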